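`COC(=O)O[CH:10]=[CH2:8].C1CC1[C:9](=[O:7])[O:1][OH:5]>>COC(=O)O[C@@H:10]1[CH2:8][O:5]1.C1CC1[C:9]([OH:7])=[O:1]`

`COC(=O)O[CH:10]=[CH2:8].Fc1cc(F)cc([C:9](=[O:7])[O:1][OH:5])c1>>COC(=O)O[C@H:10]1[CH2:8][O:5]1.Fc1cc(F)cc([C:9]([OH:7])=[O:1])c1`

The pair shown is made of two reactions of a single class: from left to right as drawn, an epoxidation of an alkene by a peracid (the Prilezhaev reaction) each time.

The single change between the two structures lies in the peracid: the cyclopropyl member carries a cyclopropyl ring on C9, and the 3,5-difluorophenyl member carries a 3,5-difluorophenyl ring there. The alkene is the same molecule in both members, a vinyl carbonate whose C10 bears the oxygen of the methyl carbonate group and whose C8 is the terminal methylene. On the left-hand side of each reaction stand this alkene and a peracid, in which C9 is double-bonded to O7 and single-bonded to O1, while O1 is joined to O5, which bears H5. On the right-hand side stand an epoxide and a carboxylic acid. The epoxide ring has three ring atoms. C8-O5 and C10-O5 are new bonds, linking O5 to both alkene carbons. H5-O7 is a new bond as well. O5-H5 and O5-O1 break. C8-C10 drops to a single bond, C9-O7 drops to a single bond, and O1-C9 rises to a double bond. The changed group is bonded directly to C9 on each side, so it sits on an atom whose bonds change, next to O1 and O7. On the right-hand side it belongs to the carboxylic acid, and the epoxide holds C8, C10 and O5. In the ring of the 3,5-difluorophenyl member, each fluorine-bearing carbon is separated by one ring carbon from the carbon bonded to C9.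

Right-hand side less left-hand side, taken between the separate, relaxed molecules of the two sides: that is either member's reaction energy; which member has the lower, that is the more negative, reaction energy is said only for differences above 1.0 kcal/mol; structures are not part of the comparison: reactants and products are the gas-phase ones in both media; the reaction energies compared are electronic ones, from the single level B3LYP-D3(BJ)/def2-SVP.

The cyclopropyl member has a reaction energy of -48.1 kcal/mol in the gas phase, the 3,5-difluorophenyl member one of -49.5 kcal/mol, so that the 3,5-difluorophenyl member lies 1.4 kcal/mol lower.

In a conductor-like polarizable continuum model of acetonitrile the reaction energy of the cyclopropyl member is -51.0 kcal/mol and that of the 3,5-difluorophenyl member -52.7 kcal/mol, so that the 3,5-difluorophenyl member lies 1.7 kcal/mol lower.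

The difference, the 3,5-difluorophenyl member's reaction energy less the cyclopropyl member's, is itself a reaction energy: that of a formal exchange, the 3,5-difluorophenyl member's reaction run forwards and the cyclopropyl member's run backwards.

On going from the gas phase to the conductor-like model of acetonitrile the reaction energy of the cyclopropyl member shifts by -2.9 kcal/mol, the one of the 3,5-difluorophenyl member by -3.2 kcal/mol; the difference reads -1.4 kcal/mol in the gas phase and -1.7 kcal/mol in the conductor-like model of acetonitrile and so changes by 0.3 kcal/mol.

For 570 pairs from 412 reactions of the class, the median sizes are 2.7 kcal/mol for the shift of a reaction energy and 0.3 kcal/mol for the change of a difference; in eight pairs out of ten the change stays at 0.8 kcal/mol or less; of 314 pairs with a lower member in the gas phase, that member is still the lower in the conductor-like model of acetonitrile in 288, the other one in none, and the call is too close in 26; this pair was itself counted.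

Given a further pair from this class, carry the difference in the gas phase over unchanged; eight times out of ten the difference in the conductor-like model of acetonitrile lies within 0.8 kcal/mol of that; the ranking is kept in 288 of 314 ranked pairs; single reaction energies are shifted at least twice as much, 2.7 kcal/mol against 0.3 kcal/mol in the median; the counts compare one setting with the other and give no verdict on the continuum model.

This pair's own difference changes by 0.3 kcal/mol between the two settings, within the rule's 0.8 kcal/mol; the ranking is the same both times: the 3,5-difluorophenyl member lies lower in the gas phase and in the conductor-like model of acetonitrile.

How often such an estimate holds was counted on some computed cases of the class; for further cases it may hold less often.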